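The bonds to make and break come straight off the drawing, `CCC/[C:1](C)=[S+:4]/[O-:2].COC(=O)[CH:5]=[CH2:9]>>CCC[C@@:1]1(C)[S:4][O:2][CH2:9][C@H:5]1C(=O)OC`: C1-C5 and O2-C9 are the two new bonds. C1-S4 drops to a single bond, and C5-C9 drops to a single bond as well. Nothing on the drawing breaks outright. The ester group stays on C5, and C1 keeps its methyl and propyl groups. The ring of the product has five atoms: C1, S4, O2, C9 and C5.

As drawn, from left to right, this step is a 1,3-dipolar cycloaddition of a sulfine (a thiocarbonyl oxide) to an alkene.

The saddle point and the minima on both sides were optimised at B3LYP-D3(BJ)/def2-SVP, and every other level here is a single point on those geometries. At the saddle point the reacting atoms form a ring of five atoms, and the shape is endo, with the ester carbonyl s-trans to the reacting C5-C9 double bond. A synthetic chemist handed one barrier has two plain questions. How high is the barrier at each level? And how far does each level stand from the level of the geometry?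

Energies are given in electronic energy at B3LYP-D3(BJ)/def2-SVP in the gas phase, unless something else is named, and a barrier is counted from the separated molecules. On that footing the calculation gives a barrier of 7.0 kcal/mol in electronic energy above the separated molecules at B3LYP-D3(BJ)/def2-SVP in the gas phase. Leaving out the dispersion term, the same geometries give a barrier of 18.1 kcal/mol in electronic energy above the separated molecules at B3LYP/def2-SVP//B3LYP-D3(BJ)/def2-SVP in the gas phase. With a different basis set on that name, the computed value is a barrier of 18.7 kcal/mol in electronic energy above the separated molecules at B3LYP/6-31G(d)//B3LYP-D3(BJ)/def2-SVP in the gas phase. Turning to the other names, there is a barrier of 6.7 kcal/mol in electronic energy above the separated molecules at PBE0-D3(BJ)/def2-SVP//B3LYP-D3(BJ)/def2-SVP in the gas phase. The next name on those geometries yields a barrier of 11.9 kcal/mol in electronic energy above the separated molecules at M06-2X/6-311+G(d,p)//B3LYP-D3(BJ)/def2-SVP in the gas phase. The final one comes out as a barrier of 22.1 kcal/mol in electronic energy above the separated molecules at ωB97X-D/def2-TZVP//B3LYP-D3(BJ)/def2-SVP in the gas phase.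

Now the reaction energies, taken in the same order of names. The level of the geometry has a -35.9 kcal/mol reaction energy in electronic energy between the separate, relaxed molecules of the two sides at B3LYP-D3(BJ)/def2-SVP in the gas phase. The other levels on the same geometries begin with a -26.8 kcal/mol reaction energy in electronic energy between the separate, relaxed molecules of the two sides at B3LYP/def2-SVP//B3LYP-D3(BJ)/def2-SVP in the gas phase, and then comes a -25.5 kcal/mol reaction energy in electronic energy between the separate, relaxed molecules of the two sides at B3LYP/6-31G(d)//B3LYP-D3(BJ)/def2-SVP in the gas phase. The calculation continues with a -42.9 kcal/mol reaction energy in electronic energy between the separate, relaxed molecules of the two sides at PBE0-D3(BJ)/def2-SVP//B3LYP-D3(BJ)/def2-SVP in the gas phase. Next stands a -38.6 kcal/mol reaction energy in electronic energy between the separate, relaxed molecules of the two sides at M06-2X/6-311+G(d,p)//B3LYP-D3(BJ)/def2-SVP in the gas phase. The last entry is a -24.2 kcal/mol reaction energy in electronic energy between the separate, relaxed molecules of the two sides at ωB97X-D/def2-TZVP//B3LYP-D3(BJ)/def2-SVP in the gas phase.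

That leaves the second question, the gap between each barrier and the barrier at the level of the geometry. The dispersion term comes up for its own account: at B3LYP-D3(BJ)/def2-SVP, in electronic energy, the D3(BJ) dispersion term lowers the barrier, counted from the separated molecules, by 11.0 kcal/mol. For the basis set named next, in electronic energy in the gas phase, the change from B3LYP-D3(BJ)/def2-SVP to B3LYP/6-31G(d)//B3LYP-D3(BJ)/def2-SVP raises the barrier, counted from the separated molecules, by 11.7 kcal/mol (this shift includes the effect of dropping the dispersion correction). Among the other names, in electronic energy in the gas phase, the change from B3LYP-D3(BJ)/def2-SVP to PBE0-D3(BJ)/def2-SVP//B3LYP-D3(BJ)/def2-SVP moves the barrier, counted from the separated molecules, by 0.4 kcal/mol, which counts as about the same. Then, in electronic energy in the gas phase, the change from B3LYP-D3(BJ)/def2-SVP to M06-2X/6-311+G(d,p)//B3LYP-D3(BJ)/def2-SVP raises the barrier, counted from the separated molecules, by 4.9 kcal/mol. And for the final name, in electronic energy in the gas phase, the change from B3LYP-D3(BJ)/def2-SVP to ωB97X-D/def2-TZVP//B3LYP-D3(BJ)/def2-SVP raises the barrier, counted from the separated molecules, by 15.1 kcal/mol.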